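Two six-membered rings differ in one group. The chloro member, with labels on its reacting atoms, is drawn in `C[C@@H:7]1[N:1]=[N:2][CH2:8][CH:9]=[C:6]1Cl>>C/[CH:7]=[C:6](\Cl)[CH:9]=[CH2:8].[N:1]#[N:2]`. The trimethylsiloxy member is `C[C@@H:7]1[N:1]=[N:2][CH2:8][CH:9]=[C:6]1O[Si](C)(C)C`, and the same labels apply to it. Going round the ring, the atoms are C7, N1, N2, C8, C9 and C6. C7 carries a methyl group and C6 carries the group that varies.

Where does that group sit relative to the bonds that change? C6 is itself a reacting atom: C7-C6 rises to a double bond and C6-C9 drops to a single bond. C7 is the neighbour of C6, and C7-N1 breaks there. C8 lies one atom further round, beyond C9. C8-N2 breaks at C8, and C9-C8 rises to a double bond. Two bonds break, the ring opens, and the two nitrogen atoms leave as a molecule of their own, with N1-N2 rising to a triple bond.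

Three questions are open. How high is the barrier in each member? How do the two breaking bonds stand at each transition state? Where does each step end?

The barrier comes first. Unless something else is named, an energy here is an electronic energy at ωB97M-V/def2-TZVP on geometries from B3LYP-D3(BJ)/def2-SVP in the gas phase, and a barrier is counted from the reactant at its lowest located minimum. With that convention, from the chloro member to the trimethylsiloxy member the barrier in electronic energy above the reactant at its lowest located minimum at ωB97M-V/def2-TZVP//B3LYP-D3(BJ)/def2-SVP in the gas phase goes up by 1.5 kcal/mol, from 11.1 kcal/mol to 12.6 kcal/mol.

Now the transition states, beginning with the bond beside the varied group and its partner across the ring. Bond orders are Wiberg bond orders in the IAO basis and charges are IAO charges, at B3LYP-D3(BJ)/def2-SVP. How do C7-N1 and C8-N2 compare in each member? For the chloro ring, C7-N1 and C8-N2 are about equally far along at the transition state of the chloro member. For the other ring, C7-N1 and C8-N2 are about equally far along at the transition state of the trimethylsiloxy member.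

Where on the path do these saddle points stand? In the calculation, the transition state is early in both members.

How do the two compare atom by atom? Side by side, the two members are about the same in the mean share of their change in bond order that the two breaking bonds have made, the charge on C7, the charge on C8, the charge on N2, the charge on N1 and the synchronicity, all at the transition state.

Each step ends in an open-chain diene that still carries its group on C6, along with the departed nitrogen molecule. What separates the two ends? Here, the reaction energy in electronic energy between the separate, relaxed molecules of the two sides at ωB97M-V/def2-TZVP//B3LYP-D3(BJ)/def2-SVP in the gas phase for the chloro member, -38.3 kcal/mol, is lower than that for the trimethylsiloxy member, -36.7 kcal/mol.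

How far does the comparison of barriers hang on the method? With the energies taken from the geometry calculation itself, the barrier in electronic energy above the reactant at its lowest located minimum at B3LYP-D3(BJ)/def2-SVP in the gas phase for the chloro member, 8.3 kcal/mol, and that for the trimethylsiloxy member, 9.2 kcal/mol, are about the same.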